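Carbonic acid carries two hydroxyl groups and a doubly bonded oxygen on one carbon, and its partner, ethanediimine, is a chain of two imine carbons, each with one hydrogen and a nitrogen that bears one hydrogen: `O[C:9](O)=[O:7].[H]/N=[CH:6]\[CH:5]=N/[H]>>[H]/N=[CH:6]\[O:7][C:9](O)(O)/[CH:5]=N\[H]`. In this step, as in every member of its class, a carbon-carbon bond forms, a carbon-oxygen bond forms, a carbon-carbon bond breaks and a carbon-oxygen double bond becomes a single bond; the members are steps that start from two molecules, all from a public data set and recomputed here. The class takes in which changing bonds share an atom and leaves out all else in a structure; in size the members go up to 10 non-hydrogen atoms. In carbonic acid the reacting carbon is C9 and the reacting oxygen is O7, its doubly bonded oxygen. In ethanediimine the reacting atoms are the two imine carbons, C5 and C6, joined to each other by the central bond of the chain, which has an imine group at either end. The new bond C9-C5 forms between the carbonyl carbon and one imine carbon, and the new bond O7-C6 forms between the carbonyl oxygen and the other imine carbon. C5-C6 breaks, and C9-O7 drops to a single bond. At the saddle point C5, C6, O7 and C9 form a ring of four atoms. The product is an open chain in which O7 bridges C6 and C9. C9 now bears four single bonds, to C5, to O7 and to its two hydroxyl groups; C6 bears O7 where it had C5, and C5 bears C9 where it had C6. B3LYP-D3(BJ)/def2-SVP for energies, geometries and harmonic frequencies alike, ideal gases at 298.15 K and 1 atm each; in this class two molecules meet at the saddle point, and barriers count from the separated molecules. From electronic to Gibbs free energy a barrier adds three changes: zero-point energy, thermal enthalpy, and entropy times minus the temperature. The electronic barrier of this step, 84.0 kcal/mol, becomes 93.2 kcal/mol in free energy: the correction amounts to +9.2 kcal/mol. By itself the entropy term is +11.4 kcal/mol: two molecules that moved freely are one unit at the saddle point, and that motion is now vibration. Over 72 counted steps of the class: a median correction of +13.2 kcal/mol, +11.1 kcal/mol to +15.2 kcal/mol for four in five; this step's correction lies under that range. With only the electronic barrier of a further step in hand: add 13.2 kcal/mol, keep 2.1 kcal/mol as margin; at least four of five counted steps lay inside. Here: 97.2 kcal/mol by the sum, 93.2 kcal/mol by the calculation: 4.0 kcal/mol apart, outside the margin.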